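Groups at the reacting atoms, straight off the drawing: `C[C:6]#[N+:3][CH2-:8].CC[C:2](C(F)F)=[O:1]>>CC[C@:2]1(C(F)F)[C:6](C)=[N:3][CH2:8][O:1]1`. As drawn, from left to right, this step is a 1,3-dipolar cycloaddition of a nitrile ylide to a carbonyl group.

On the left, C6 of the nitrile ylide carries a methyl group and is triple-bonded to N3, which has a formal plus charge. N3 is joined to C8, a methylene end with a formal minus charge. In the ketone, the carbonyl carbon C2 sits between an ethyl group and a difluoromethyl group, and O1 is double-bonded to it. On the right stands one molecule, a five-membered ring with one oxygen and one nitrogen in it. C6-C2 forms, a new carbon-carbon bond that joins the methyl-bearing carbon of the ylide to the former carbonyl carbon. C8-O1 forms as the second new bond, and it puts the methylene carbon between N3 and O1. No link between two atoms is lost outright. C2-O1 drops to a single bond. The triple bond of the ylide appears as a double bond in the ring. Neither formal charge remains in the product. C2 carries four different groups on the right, namely ethyl, difluoromethyl, O1 and C6, and the drawing gives it one definite configuration.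

Electronic energies in the gas phase are used throughout; one set of geometries, optimised at B3LYP-D3(BJ)/def2-SVP, serves both levels; by reaction energy is meant the difference between the separate, relaxed molecules of the two sides. From M06-2X/def2-TZVP to ωB97M-V/def2-TZVP this step's reaction energy goes from -64.4 kcal/mol to -66.0 kcal/mol, a shift of -1.6 kcal/mol. Within the class, over 51 counted steps, the shift has its median at -1.4 kcal/mol; -1.8 kcal/mol to -1.0 kcal/mol holds eight of ten; this step is among those counted and lies inside that span. With a further step of this class in hand, its reaction energy at M06-2X/def2-TZVP less 1.4 kcal/mol stands for the one at ωB97M-V/def2-TZVP, allowing 0.4 kcal/mol (how far that span reaches from its median); the margin is on the shift between the two levels alone, not on how accurate either level is. Worked on this step, -64.4 kcal/mol less 1.4 kcal/mol makes -65.8 kcal/mol; at ωB97M-V/def2-TZVP the calculation gives -66.0 kcal/mol; the two values lie 0.2 kcal/mol apart, inside the margin.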